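Bonds to make and break, read from `O=[N+]([O-])c1ccc([C:5](=[O:2])[SiH3:3])cc1>>O=[N+]([O-])c1ccc([C:5][O:2][SiH3:3])cc1`: Si3-O2 forms and Si3-C5 breaks. As drawn, from left to right, this step is a 1,2-shift of silicon from carbon to oxygen in an acylsilane. The reactant is `[O:2]=[C:5]([SiH3:3])c1ccc([N+](=O)[O-])cc1`, a benzene ring with two groups on it, at opposite corners of the six-membered ring. One is the nitro group, whose nitrogen carries a formal plus charge; of its two oxygens, one is drawn with a double bond and the other with a single bond and a formal minus charge. The other group is the acyl unit that reacts. Its carbon, C5, has three neighbours: a ring carbon, the oxygen O2 through a double bond, and the silicon Si3. Si3 carries three hydrogens besides its bond to C5. O2 has C5 as its single neighbour. C5-O2 drops to a single bond in the same step. The three hydrogens on Si3 stay where they are, and the ring carbon keeps its bond to C5 on both sides of the arrow. The ring and the nitro group are drawn the same in reactant and product, and every atom of the reactant is present in the product, so the step is an isomerisation. The product is `O=[N+]([O-])c1ccc([C:5][O:2][SiH3:3])cc1`. New in it is the silicon-oxygen link: O2 now bears two single bonds, one to C5 and one to Si3, and C5 is a carbene carbon, drawn with two bonds, one to the ring carbon and one to O2. Both barriers count from the reactant at its lowest located minimum, at B3LYP-D3(BJ)/def2-SVP in the gas phase, with geometries and harmonic frequencies of that level; in this class one molecule passes through the saddle point. Zero-point energy is what a molecule's vibrations keep at absolute zero; a barrier takes in its change from starting point to saddle point. In electronic energy 36.1 kcal/mol, with zero-point energy 35.7 kcal/mol: this reaction's correction comes to -0.4 kcal/mol. Four in five of 81 counted reactions of the class show a correction from -1.1 kcal/mol to -0.4 kcal/mol, median -0.7 kcal/mol. What to try on a further reaction of the class: take off 0.7 kcal/mol, allow a margin of 0.4 kcal/mol; at least four cases in five stayed inside that. For this reaction the median correction gives 35.4 kcal/mol, the computed barrier 35.7 kcal/mol: a gap of 0.3 kcal/mol, inside the margin.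

How often such an estimate holds was counted on some computed cases of the class; for further cases it may hold less often.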